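`C[C:3](=[O:6])[C:4](C1OCCO1)=[C:8]=[O:5].C1C[C:2](=[O:9])C1>>C[C:3]1=[C:4](C2OCCO2)[C:8](=[O:5])[O:9][C:2]2(CCC2)[O:6]1`

`C[C:3](=[O:6])[C:4](c1ncco1)=[C:8]=[O:5].C1C[C:2](=[O:9])C1>>C[C:3]1=[C:4](c2ncco2)[C:8](=[O:5])[O:9][C:2]2(CCC2)[O:6]1`

Each of the two reactions drawn here, read from left to right, is a [4+2] cycloaddition of an alpha-oxoketene with a carbonyl compound to a 1,3-dioxin-4-one.

Same in both: the partner is cyclobutanone, with carbonyl carbon C2 and oxygen O9. The reacting chain of the ketene is also shared. It runs from the acetyl group, which is carbon C3 with oxygen O6 and a methyl group, through C4 to the ketene carbon C8 with its oxygen O5. Two bonds form, the same two in the 1,3-dioxolan-2-yl member and the oxazol-2-yl member: O6-C2 and C8-O9. No bond breaks as drawn. O6-C3 drops to a single bond, C4-C8 drops to a single bond, and C2-O9 drops to a single bond, while C3-C4 rises to a double bond.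

Now the one changed group, which sits on C4. The 1,3-dioxolan-2-yl member has a saturated five-membered ring there with two oxygens, attached through the ring carbon between them. The oxazol-2-yl member has an unsaturated five-membered ring there with one oxygen and one nitrogen, attached through the ring carbon between those two. C4 is an end of neither new bond, but it is a reacting atom, and its neighbour C8 is an end of one.

Each product carries a spiro cyclobutane on the new ring. The new ring has six atoms. It runs O6, C3, C4, C8, O9, C2. C2 is the spiro atom, C3 keeps the methyl group, C4 keeps the changed group, and C8 keeps O5 as its carbonyl oxygen.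

The kind of energy and the medium stay the same throughout: electronic energy, in the gas phase; no structure is optimised anew for either level: the geometries are those of B3LYP-D3(BJ)/def2-SVP; gaps of 1.0 kcal/mol or less are left uncalled; the two barriers have one kind of zero: the separated molecules.

At M06-2X/def2-TZVP, the 1,3-dioxolan-2-yl member has a barrier of 6.7 kcal/mol and the oxazol-2-yl member one of 4.8 kcal/mol; between the two lies a gap of 1.9 kcal/mol, the oxazol-2-yl member being the lower.

At ωB97M-V/def2-TZVP the barrier is 5.7 kcal/mol for the 1,3-dioxolan-2-yl member and 3.8 kcal/mol for the oxazol-2-yl member: the oxazol-2-yl member has the lower one, by 1.9 kcal/mol.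

The barriers move by -1.0 kcal/mol for the 1,3-dioxolan-2-yl member and by -1.0 kcal/mol for the oxazol-2-yl member between M06-2X/def2-TZVP and ωB97M-V/def2-TZVP: taken as the oxazol-2-yl member's barrier less the 1,3-dioxolan-2-yl member's, the gap is -1.9 kcal/mol before the change and after, no move to the tenth.

Among 628 counted pairs that 377 reactions of the class form, the median size of a barrier's move is 1.3 kcal/mol, that of a gap's move 0.3 kcal/mol; 0.6 kcal/mol or less holds for eight of ten gaps; the order that is called at M06-2X/def2-TZVP, in 302 pairs, stands at ωB97M-V/def2-TZVP in 245, is turned round in none and is too close to call in 57; this pair is one of those counted.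

Should a further pair of this class come up, carry the gap over from M06-2X/def2-TZVP to ωB97M-V/def2-TZVP unchanged and allow 0.6 kcal/mol, which covers eight cases of ten; a barrier by itself moves by 1.3 kcal/mol in the median, at least twice as far as a gap (0.3 kcal/mol); these numbers leave aside how near either level comes to the truth.

This pair's own move of the gap, 0.0 kcal/mol, lies within the 0.6 kcal/mol of eight in ten; the order of the two holds, with the oxazol-2-yl member the lower at M06-2X/def2-TZVP as at ωB97M-V/def2-TZVP.

How often such an estimate holds was counted on some computed cases of the class; for further cases it may hold less often.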